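The case taken up here is `C[C:6]#[N+:9][O-:5].CC(C)(Br)[CH:7]=[O:3]>>CC(C)(Br)[C@@H:7]1[O:5][N:9]=[C:6](C)[O:3]1`, and a good deal can be read from the drawing alone. In the nitrile oxide, C6 carries a methyl group and is triply bonded to N9. N9 bears a formal positive charge and is also bonded to O5, which bears a formal negative charge. In the carbonyl compound, O3 is doubly bonded to C7. C7 carries one hydrogen and is bonded to a carbon that holds a bromine atom and two methyl groups.

As drawn, from left to right, this step is a 1,3-dipolar cycloaddition of a nitrile oxide to a carbonyl group.

As drawn, two bonds form, C6-O3 and O5-C7, and they close a ring of five atoms: C6, O3, C7, O5 and N9. O3-C7 drops to a single bond, and in the drawn product C6-N9 is a double bond. The formal charges on N9 and O5 are gone from that product. C6 keeps its methyl group, and C7 keeps its hydrogen and the carbon with the bromine atom, which stays outside the ring.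

The drawing leaves the energy of this change open, and it leaves open how the atoms stand along the way. Two conventions apply to all that comes next. Here the level is B3LYP-D3(BJ)/def2-SVP in the gas phase, energies are told in electronic energy and a barrier is measured from the complex of the two partners, save where something else is named. Bond orders are Wiberg bond orders in the IAO basis and charges are IAO charges.

Where does the transition state lie? The transition state is reached at 43% of the stretch of the path in which the bonds change. The bonds to look at there are C6-O3 and O5-C7. At 43% of the stretch of the path in which the bonds change, the electronic energy at B3LYP-D3(BJ)/def2-SVP in the gas phase is 16.5 kcal/mol above the complex of the two partners, with C6-O3 at 1.95 Å (bond order 0.31), O5-C7 at 2.13 Å (0.30).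

How far have the bond changes come at that transition state? Judged by how far the bond changes have come at the transition state, 31% on average (under 40% early, over 60% late), the transition state is early; the per cent of the stretch says where it lies on the way, which is another measure.

How high is the barrier? The calculation gives a barrier of 16.5 kcal/mol above the complex of the two partners, in electronic energy at B3LYP-D3(BJ)/def2-SVP in the gas phase, and beside it stands a barrier of 15.8 kcal/mol above the complex of the two partners, in electronic energy at ωB97M-V/def2-TZVP//B3LYP-D3(BJ)/def2-SVP in the gas phase. The path has a single stage.

Where do C6-O3 and O5-C7 stand close to the far side of the stretch? At 98% of the stretch of the path in which the bonds change, the electronic energy at B3LYP-D3(BJ)/def2-SVP in the gas phase is 19.5 kcal/mol below the complex of the two partners, with C6-O3 at 1.39 Å (bond order 1.00), O5-C7 at 1.56 Å (0.86). The point at 98% of that stretch is not the path's end: its energy stands 6.0 kcal/mol above the minimum at the product end of the path. In the calculation the step has a -25.5 kcal/mol reaction energy between the minima at the two ends of the path, in electronic energy at B3LYP-D3(BJ)/def2-SVP in the gas phase. B3LYP-D3(BJ)/def2-SVP puts this step's reaction energy too high: on the same geometries ωB97M-V/def2-TZVP gives -35.9 kcal/mol.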